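`C[S@@+:2]([CH2-:6])[CH2:4][CH2:1]c1ncco1`

The bonds to be made and broken, H1-C6 on the one side and H1-C1 and C4-S2 on the other, stand in the reaction `C[S@@+:2]([CH2-:6])[CH2:4][CH2:1]c1ncco1>>C[S:2][CH3:6].c1coc([CH:1]=[CH2:4])n1`. As drawn, from left to right, this step is an alpha',beta elimination of a free sulfonium ylide over five centres, the ylide carbon taking the beta hydrogen, giving an alkene and a sulfide. The reactant `C[S@@+:2]([CH2-:6])[CH2:4][CH2:1]c1ncco1` is a single molecule in which sulfur S2 carries a methyl group, the methylene carbon C6 and the chain carbon C4, with a formal positive charge on S2 and a formal negative charge on C6. C4 is a methylene group joined to C1, and C1, also a methylene group, holds H1 and is bonded to an oxazole ring at the ring carbon that lies between the ring nitrogen and the ring oxygen. The product side holds two molecules, and neither bears a formal charge. The sulfide `C[S:2][CH3:6]` is dimethyl sulfide, with the former H1 on C6 as the third hydrogen of a methyl group. Sulfur S2 has two carbon partners there, against three in the reactant. The alkene `[CH2:4]=[CH:1]c1ncco1` is the oxazole ring with a vinyl group on that same ring carbon. C1-C4 rises to a double bond, with C4 as the terminal methylene group and C1 left with one hydrogen. Electronic energies in the gas phase are used throughout; by reaction energy is meant the difference between the separate, relaxed molecules of the two sides; both levels are run on one set of geometries, from B3LYP-D3(BJ)/def2-SVP. This step's reaction energy reads -32.2 kcal/mol at B3LYP-D3(BJ)/def2-SVP and -30.9 kcal/mol at B3LYP-D3(BJ)/def2-TZVP: the reaction energy shifts by +1.3 kcal/mol. In this class, with 62 steps counted, the same change of level shifts the reaction energy by +1.6 kcal/mol in the median, by +0.6 kcal/mol to +2.6 kcal/mol in eight of ten; among those counted, this step lies inside that span. Given a further step of the class, add 1.6 kcal/mol to the value at B3LYP-D3(BJ)/def2-SVP, and the result estimates that step's reaction energy at B3LYP-D3(BJ)/def2-TZVP, with a margin of 1.0 kcal/mol, as far as that span reaches from the median; it is the shift's spread that the margin measures: how near either level comes to the true value is another matter; in this class the margin exceeds half of the median shift (1.0 kcal/mol against 1.6 kcal/mol): eight of ten counted steps shift the same way, by anything from +0.6 kcal/mol to +2.6 kcal/mol, so the rule gives the direction rather than the size. For this step the rule yields -32.2 kcal/mol plus 1.6 kcal/mol, that is -30.6 kcal/mol; at B3LYP-D3(BJ)/def2-TZVP the calculation gives -30.9 kcal/mol; the two values lie 0.3 kcal/mol apart, inside the margin; the rule aside, 1.3 kcal/mol separates the value at B3LYP-D3(BJ)/def2-SVP from the value at B3LYP-D3(BJ)/def2-TZVP.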